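How far have the new bonds come at the transition state of this step, and what does it cost to get there?

Look at the reacting atoms one by one, starting from the drawing: `CC(C)/[CH:3]=[S+:9]/[O-:4].C[C:8](C1CC1)=[CH2:6]>>CC(C)[C@@H:3]1[S:9][O:4][CH2:6][C@@:8]1(C)C1CC1`. Partner A is `CC(C)/[CH:3]=[S+:9]/[O-:4]`, which bears C3, O4 and S9, and partner B is `[CH2:6]=[C:8](C)C1CC1`, which bears C6 and C8. C3 carries an isopropyl group and one hydrogen, and it is drawn double-bonded to S9. S9 bears a formal positive charge and O4 a formal negative one. On the other side, C8 carries a methyl group and a cyclopropyl ring, while C6 is a bare methylene end.

Two new bonds must form: C3-C8 and O4-C6. C3-S9 drops to a single bond, and C8-C6 drops to a single bond. The drawn product holds a five-membered ring of C3, S9, O4, C6 and C8. The step drawn here, read from left to right, is a 1,3-dipolar cycloaddition of a sulfine (a thiocarbonyl oxide) to an alkene.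

What might one guess from these groups alone? The forecaster reasoned that C3-C8 would be costly to make since it joins two substituted carbons. It expected O4 to reach the bare methylene end with ease, and it concluded that O4-C6 should be further along than C3-C8 at the transition state. The distance for C3-C8 would then be clearly greater than the distance for O4-C6. The forecaster thought that a reactive sulfine and an electron-rich alkene should ease the barrier. It reasoned that the full cost of bringing two molecules together should weigh against that.

Now let us turn to the saddle point itself. The optimised structure has lengths of 2.26 Å for C3-C8 and 2.07 Å for O4-C6 at the transition state. Concerning the carbon-carbon contact, the forecast of 2.42 Å for C3-C8 came out 0.16 Å too long. The forecast of 2.05 Å for O4-C6 came out 0.02 Å too short, which counts as a hit.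

To say how far each bond has come, we need one definition: by bond order is meant the Wiberg bond order in the IAO basis, by charge the IAO charge, at B3LYP-D3(BJ)/def2-SVP. The bond order of C3-C8 at the transition state, 0.37, and that of O4-C6, 0.38, are about the same. The two double bonds of the drawing stand at a bond order of 1.30 for C3-S9 at the transition state and a bond order of 1.46 for C8-C6. The two forming bonds have made 38% of their change in bond order on average. On the standing of the two new bonds against each other, the blind forecast that O4-C6 would be further along than C3-C8 at the transition state does not hold: at the transition state, O4-C6 and C3-C8 are about equally far along. The path has a single stage, and this is an early transition state.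

Next comes the energy. What follows is electronic energy at B3LYP-D3(BJ)/def2-TZVP on geometries from B3LYP-D3(BJ)/def2-SVP in the gas phase wherever nothing else is named, with each barrier counted from the separated molecules. The calculation arrives at a 21.2 kcal/mol barrier in electronic energy above the separated molecules at B3LYP-D3(BJ)/def2-TZVP//B3LYP-D3(BJ)/def2-SVP in the gas phase. The blind forecast of 17.0 kcal/mol for the barrier in electronic energy above the separated molecules at B3LYP-D3(BJ)/def2-TZVP//B3LYP-D3(BJ)/def2-SVP in the gas phase came out 4.2 kcal/mol too low.

Which pair of frontier orbitals lies closer? The gap from the HOMO of partner B to the LUMO of partner A at B3LYP-D3(BJ)/def2-SVP, 4.7 eV, is smaller than the gap from the HOMO of partner A to the LUMO of partner B at B3LYP-D3(BJ)/def2-SVP, 7.1 eV.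

What does it cost to bend each partner into shape? The electronic distortion energy of partner B at B3LYP-D3(BJ)/def2-SVP in the gas phase, 10.8 kcal/mol, is smaller than that of partner A, 14.5 kcal/mol. Between the bent partners the calculation finds an electronic interaction energy of -13.4 kcal/mol between the two distorted partners at the transition state at B3LYP-D3(BJ)/def2-SVP in the gas phase.

Where does the step end? The ring closes with a reaction energy in electronic energy between the separate, relaxed molecules of the two sides at B3LYP-D3(BJ)/def2-TZVP//B3LYP-D3(BJ)/def2-SVP in the gas phase that comes to -21.4 kcal/mol. B3LYP-D3(BJ)/def2-TZVP puts this step's reaction energy too high: on the same geometries ωB97M-V/def2-TZVP gives -32.1 kcal/mol.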